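Start with the groups around the reacting atoms in `N#CC/[C:4]([CH3:2])=[CH:6]/[CH:3]=[O:9]>>N#CC[C:4](=[CH2:2])/[CH:6]=[CH:3]\[OH:9]`. The step drawn here, read from left to right, is a [1,5] sigmatropic shift of hydrogen from a methyl group, cis to the carbonyl group, to the oxygen of an enone or enal, giving a dienol. The reactant is an aldehyde: C3 carries one hydrogen and a double bond to O9, and a single bond joins it to C6, which carries one hydrogen. C6 is double-bonded to C4, and C4 carries two carbon groups: the methyl carbon C2, which holds H2 and two further hydrogens, and a methylene that leads to the cyano group. The H2-C2 bond breaks and the H2-O9 bond forms. C2-C4 rises to a double bond, C4-C6 drops to a single bond, C6-C3 rises to a double bond, and C3-O9 drops to a single bond. O9 now bears the former H2 as a hydroxyl group, and C2 is a methylene end. Both barriers are electronic energies in the gas phase, counted from the reactant at its lowest located minimum, on geometries from B3LYP-D3(BJ)/def2-SVP. This step's barrier reads 29.7 kcal/mol at M06-2X/def2-TZVP and 30.2 kcal/mol at ωB97M-V/def2-TZVP, a move by +0.5 kcal/mol. In its class 225 steps are computed alike, median move +0.5 kcal/mol; the middle eight tenths reach from +0.2 kcal/mol to +0.8 kcal/mol: this step lies inside that span. With the median of the class added, the barrier at M06-2X/def2-TZVP met the one at ωB97M-V/def2-TZVP within 0.3 kcal/mol in eight of ten or more of the counted steps; the same sum and allowance serve for a next step computed alike. If nothing is added, this step's barrier at M06-2X/def2-TZVP is 0.5 kcal/mol off the one at ωB97M-V/def2-TZVP; counting the median in, the sum is 30.2 kcal/mol, the distance 0.0 kcal/mol: within the allowance. The 225 steps counted include this step.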